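In `C[CH:9]=[C:5]=O.C[Si](C)(C)CC[CH:3]=[O:4]>>C[Si](C)(C)CC[C@@H:3]1[C@@H:9](C)[C:5](=O)[O:4]1`, C9 bears a methyl group and a hydrogen and is doubly bonded to C5, which also carries a doubly bonded oxygen. On the other partner, C3 bears a hydrogen and a two-carbon chain that ends in a trimethylsilyl group, and it is doubly bonded to O4. Two bonds form: C9-C3 and C5-O4. C9-C5 drops to a single bond, and C3-O4 drops to a single bond. C5 keeps its second oxygen as a carbonyl group. The drawn product holds a four-membered ring containing one oxygen. The step drawn here, read from left to right, is a [2+2] cycloaddition of a ketene with a carbonyl compound to a beta-lactone.

From the structures one would expect the oxygen to make the first move. The forecaster reasoned that the central carbon C5 would be electrophilic and that O4 would attack it. It expected C9-C3 to close later. The forecaster thought that C5-O4 would carry the charge separation. The forecaster argued that this charge separation in the gas phase would raise the barrier. The forecaster reasoned that the oxygen-carbon bond would be largely formed at the transition state, while the carbon-carbon bond would still be long. The forecaster judged that this position would be central. The forecaster reasoned that the two bond formations would be well separated in time, and it expected a path in two stages through a single saddle point.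

What follows is electronic energy at B3LYP-D3(BJ)/def2-SVP in the gas phase wherever nothing else is named, with each barrier counted from the complex of the two partners. Bond orders are Wiberg bond orders in the IAO basis and charges are IAO charges. Along the path, the atom pairs to watch are C9 with C3 and C5 with O4. 25% into the stretch of the path in which the bonds change, the electronic energy at B3LYP-D3(BJ)/def2-SVP in the gas phase stands at 20.9 kcal/mol above the complex of the two partners; C9-C3 is 2.52 Å long (bond order 0.14), C5-O4 is 1.88 Å long (0.31).

Where does the transition state lie? The transition state lies at 36% of the stretch of the path in which the bonds change. The blind forecast that the transition state would be central does not hold: judged by how far the bond changes have come at the transition state, 39% on average (under 40% early, over 60% late), the transition state is early; the per cent of the stretch says where it lies on the way, which is another measure.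

The height of the saddle point comes next. The climb comes out as a 25.9 kcal/mol barrier in electronic energy above the complex of the two partners at ωB97M-V/def2-TZVP//B3LYP-D3(BJ)/def2-SVP in the gas phase. The path itself has a 23.2 kcal/mol barrier in electronic energy above the complex of the two partners at B3LYP-D3(BJ)/def2-SVP in the gas phase. The blind forecast of 30.0 kcal/mol for the barrier in electronic energy above the complex of the two partners at B3LYP-D3(BJ)/def2-SVP in the gas phase lies 6.8 kcal/mol over the calculated value.

Now the sequence. The blind forecast that C5-O4 would change before C9-C3 along the path has the numbers leaning in its favour: they put C5-O4 ahead, though not by enough on every measure for a firm call. As for the shape of the profile, the forecast that the path would run in two stages does not hold: the path has a single stage.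

The same atom pairs, C9 with C3 and C5 with O4, are the ones to read next. 75% into the stretch of the path in which the bonds change, the electronic energy at B3LYP-D3(BJ)/def2-SVP in the gas phase stands at 4.9 kcal/mol above the complex of the two partners; C9-C3 is 1.88 Å long (bond order 0.81), C5-O4 is 1.40 Å long (0.93). The point at 75% of that stretch is not the path's end: its energy stands 34.2 kcal/mol above the minimum at the product end of the path. The step has a reaction energy in electronic energy between the minima at the two ends of the path at B3LYP-D3(BJ)/def2-SVP in the gas phase that comes to -29.3 kcal/mol.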